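`CSc1ccc([N:4]=[N+:6]=[N-:9])cc1.FC(F)(F)[C:1]#[N:3]`

Two bonds have to be made, N4-C1 and N9-N3, and no bond has to break outright: `CSc1ccc([N:4]=[N+:6]=[N-:9])cc1.FC(F)(F)[C:1]#[N:3]>>CSc1ccc(-[n:4]2[n:6][n:9][n:3][c:1]2C(F)(F)F)cc1`. C1 and N3 stay bonded to each other, and N4, N6 and N9 stay linked along their chain. The aryl group stays on N4 and the trifluoromethyl group stays on C1. The product carries a five-membered ring of four nitrogens and one carbon.

As drawn, from left to right, this step is a 1,3-dipolar cycloaddition of an organic azide to a nitrile.

What has to be known before anyone can quote a barrier for this step? How high does the saddle point stand, and in which kind of energy? Counted from where? On which geometries, and with which method? One convention has to come before any number: unless something else is named, an energy here is an electronic energy at ωB97M-V/def2-TZVP on geometries from B3LYP-D3(BJ)/def2-SVP in the gas phase, and a barrier is counted from the separated molecules.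

On that footing, the calculation finds a barrier in electronic energy above the separated molecules at ωB97M-V/def2-TZVP//B3LYP-D3(BJ)/def2-SVP in the gas phase that comes to 19.8 kcal/mol. That figure treats the nuclei as motionless, which invites the next question: what happens once their vibrations enter? Zero-point energy brings a barrier in electronic energy with zero-point energy above the separated molecules at ωB97M-V/def2-TZVP//B3LYP-D3(BJ)/def2-SVP in the gas phase that comes to 20.5 kcal/mol. Thermal terms are the next thing to check, and enthalpy comes out as a barrier in enthalpy above the separated molecules at ωB97M-V/def2-TZVP//B3LYP-D3(BJ)/def2-SVP in the gas phase that comes to 20.1 kcal/mol. Now the free energy, where a sceptic looks closely at the conventions behind the figure. The harmonic treatment yields a barrier in free energy (harmonic, 1 atm) above the separated molecules at ωB97M-V/def2-TZVP//B3LYP-D3(BJ)/def2-SVP in the gas phase that comes to 32.8 kcal/mol. The low modes can be handled differently, and that treatment yields a barrier in free energy (low modes after Grimme, 1 atm) above the separated molecules at ωB97M-V/def2-TZVP//B3LYP-D3(BJ)/def2-SVP in the gas phase that comes to 34.0 kcal/mol.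

Both of these still rest on a pressure, which raises the question of the reference state. The standard state of a dissolved species is the reference concentration at which its free energy is quoted, and every species in the reaction is counted at that same concentration. On this reference, the harmonic treatment comes to a barrier in free energy (harmonic, 1 M) above the separated molecules at ωB97M-V/def2-TZVP//B3LYP-D3(BJ)/def2-SVP in the gas phase that comes to 31.0 kcal/mol. The low-mode treatment comes to a barrier in free energy (low modes after Grimme, 1 M) above the separated molecules at ωB97M-V/def2-TZVP//B3LYP-D3(BJ)/def2-SVP in the gas phase that comes to 32.1 kcal/mol.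

How much hangs on the method, with the structures held fixed? The barrier in electronic energy above the separated molecules in the gas phase, always with the saddle point and the minima on both sides as optimised at B3LYP-D3(BJ)/def2-SVP, comes to 14.7 kcal/mol at B3LYP-D3(BJ)/def2-SVP, 19.6 kcal/mol at M06-2X/6-311+G(d,p), 22.8 kcal/mol at M06-2X/def2-TZVP, 19.7 kcal/mol at ωB97X-D/6-311+G(d,p) and 19.8 kcal/mol at ωB97M-V/def2-TZVP. Each of these can be set against the level that produced the geometries. For the first, going from B3LYP-D3(BJ)/def2-SVP to M06-2X/6-311+G(d,p)//B3LYP-D3(BJ)/def2-SVP, in electronic energy in the gas phase, raises the barrier, counted from the separated molecules, by 4.9 kcal/mol. For the second, going from B3LYP-D3(BJ)/def2-SVP to M06-2X/def2-TZVP//B3LYP-D3(BJ)/def2-SVP, in electronic energy in the gas phase, raises the barrier, counted from the separated molecules, by 8.1 kcal/mol. For the third, going from B3LYP-D3(BJ)/def2-SVP to ωB97X-D/6-311+G(d,p)//B3LYP-D3(BJ)/def2-SVP, in electronic energy in the gas phase, raises the barrier, counted from the separated molecules, by 5.0 kcal/mol.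

Everything so far leaves the molecules alone in space. What does a surrounding continuum do to the barrier? Going from the gas phase to a conductor-like polarizable continuum model of acetonitrile at B3LYP-D3(BJ)/def2-SVP, in electronic energy, moves the barrier, counted from the separated molecules, by 0.3 kcal/mol, which counts as about the same, and going from the gas phase to the SMD (solvation model based on density) continuum model of acetonitrile at B3LYP-D3(BJ)/def2-SVP, in electronic energy, lowers the barrier, counted from the separated molecules, by 1.1 kcal/mol. For the second solvent, going from the gas phase to a conductor-like polarizable continuum model of toluene at B3LYP-D3(BJ)/def2-SVP, in electronic energy, moves the barrier, counted from the separated molecules, by 0.2 kcal/mol, which counts as about the same, and going from the gas phase to the SMD (solvation model based on density) continuum model of toluene at B3LYP-D3(BJ)/def2-SVP, in electronic energy, lowers the barrier, counted from the separated molecules, by 1.2 kcal/mol.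

Where does the step lead once the saddle point is passed? The path ends with a reaction energy in electronic energy between the minima at the two ends of the path at B3LYP-D3(BJ)/def2-SVP in the gas phase that comes to -29.1 kcal/mol. It also ends with a reaction energy in electronic energy between the minima at the two ends of the path at ωB97M-V/def2-TZVP//B3LYP-D3(BJ)/def2-SVP in the gas phase that comes to -32.5 kcal/mol.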